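How far along its path does the saddle point of this step lie, and where does that place the step among others of its class?

The answer starts with what the drawn structures show at the reacting atoms, in the reaction `C[c:4]1[n:10][cH:8][cH:2][n:3][n:7]1.COB(OC)[CH:9]=[CH2:5]>>COB(OC)[C@@H:9]1[C@@:4]2(C)[N:10]=[CH:8][C@H:2]([N:3]=[N:7]2)[CH2:5]1`. The azine `C[c:4]1[n:10][cH:8][cH:2][n:3][n:7]1` is a six-membered ring of three nitrogen atoms, N3, N7 and N10, and three carbon atoms, C2, C4 and C8. C4 carries a methyl group and stands between N7 and N10. C2 carries one hydrogen and stands between N3 and C8, and C8 also carries one hydrogen. N3 and N7 are bonded to each other. The alkene `[CH2:5]=[CH:9]B(OC)OC` has two carbon atoms. C9 carries one hydrogen and a boron atom, and that boron atom bears two methoxy groups. C5 is the methylene end and carries only its two hydrogens.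

The step drawn here, read from left to right, is a Diels-Alder reaction of an azine with an alkene.

Two bonds form in this step, and the drawing marks none as breaking. C4-C9 is a new bond between the ring carbon with the methyl group and the alkene carbon with the boron group. C2-C5 is a new bond between the ring carbon with one hydrogen and the methylene end. C9-C5 drops to a single bond. Within the azine ring, C4-N7, C4-N10, N3-C2 and C8-C2 each drop to a single bond, while N7-N3 and N10-C8 each rise to a double bond.

The product `COB(OC)[C@H:9]1[CH2:5][C@@H:2]2[CH:8]=[N:10][C@@:4]1(C)[N:7]=[N:3]2` is bicyclic. C4 and C2 are its bridgeheads, and three bridges of two atoms each link them: N7 and N3, N10 and C8, C9 and C5. Each pair of bridges closes a six-membered ring through the two bridgeheads. C4 now bears the methyl group, N7, N10 and C9. C2 bears one hydrogen, N3, C8 and C5. C9 bears one hydrogen, the boron atom with its two methoxy groups, C4 and C5. C5 is a methylene group between C9 and C2.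

Counted from the complex of the two partners, the energies are electronic, at B3LYP-D3(BJ)/def2-SVP in the gas phase; how far a bond has come is measured by the share made of its change in Wiberg bond order from end to end of the path. The barrier comes to 21.9 kcal/mol, the reaction energy to -3.9 kcal/mol. The saddle point has C4-C9 at 2.21 Å (bond order 0.35) and C2-C5 at 2.03 Å (bond order 0.47). 44%: so far, on the mean, the two forming bonds have come at the saddle point; over 422 steps of the class, computed alike, the median is 42%, and the middle eight tenths run from 39% to 45%: this step lies at the upper edge of that span, within a point of its end. Up to a reaction energy of -5.7 kcal/mol, their median, these steps make up the more downhill half, with saddle points at a median of 41%; the other half at 44%: in this class the bonds have come less far at the saddle points of the more downhill steps; this step is of the less downhill half. Three classes computed alike, in the order of their median reaction energies, each with that median and with the median of how far the bonds have come at its saddle points: 223 steps of the kind a Curtius rearrangement: -47.6 kcal/mol, 34%; 32 steps of the kind a 1,3-dipolar cycloaddition of a nitrone to a thiocarbonyl group: -15.2 kcal/mol, 34%; this step's own class, 422 steps: -5.7 kcal/mol, 42%. Eight of ten or more of the steps of this step's class keep within 3 points of its median; allow for as much on a next step of the class; less far the more downhill that next step is. On the same geometries the more reliable ωB97M-V/def2-TZVP gives this step a reaction energy of -10.3 kcal/mol. At ωB97M-V/def2-TZVP the median reaction energy for this step's class would be about -12 kcal/mol in place of -5.7 kcal/mol. At ωB97M-V/def2-TZVP the median reaction energy for the Curtius rearrangement would be about -56 kcal/mol in place of -47.6 kcal/mol.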